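`O=C(c1ccoc1)[N:1]=[S@:3](c1ccccc1)[CH2:8][CH3:4]`

On the sulfur S3 of `[CH3:4][CH2:8][S@:3](=[N:1]C(=O)c1ccoc1)c1ccccc1` sit three groups: a phenyl ring, an ethyl chain bound through its methylene carbon C8, and the nitrogen N1, drawn with a double bond to sulfur. N1 carries an acyl group, a carbonyl whose carbon is attached to a furan ring at the ring carbon next but one to the ring oxygen. N1 bears no hydrogen. The far end of the ethyl chain, C4, is a methyl carbon, and H4 is one of its three hydrogens. Drawn out, the step is `O=C(c1ccoc1)[N:1]=[S@:3](c1ccccc1)[CH2:8][CH3:4]>>[CH2:4]=[CH2:8].O=C(c1ccoc1)[NH:1][S:3]c1ccccc1`.

As drawn, from left to right, this step is a syn elimination of a sulfilimine over five centres, the nitrogen taking the beta hydrogen, giving an alkene and a sulfenamide.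

On the right stand two molecules. One is ethene, `[CH2:4]=[CH2:8]`, built from C4 and C8 with two hydrogens on each carbon. The other is the sulfenamide `O=C([NH:1][S:3]c1ccccc1)c1ccoc1`, in which N1 holds the acyl group, S3 and the former H4, while S3 holds the phenyl ring and N1. One bond is new on the product side: H4-N1. Two are gone: H4-C4 and C8-S3. H4 passes from C4 to N1. C4-C8 rises to a double bond. The link between sulfur and nitrogen is drawn double on the left and single on the right. The sulfur of the sulfilimine is drawn as a stereocentre, and the sulfur of the sulfenamide carries no such mark.

A reaction energy is the difference between the separate, relaxed molecules of the two sides; both levels are run on one set of geometries, from B3LYP-D3(BJ)/def2-SVP; the comparison is of electronic energies in the gas phase. From B3LYP-D3(BJ)/def2-SVP to B3LYP-D3(BJ)/def2-TZVP this step's reaction energy goes from 1.0 kcal/mol to 3.7 kcal/mol; the shift is +2.7 kcal/mol. Within the class, over 39 counted steps, the shift has its median at +3.2 kcal/mol; +2.1 kcal/mol to +4.9 kcal/mol holds eight of ten; this step, one of those counted, lies inside that span. On a further step of the class, add 3.2 kcal/mol to the value at B3LYP-D3(BJ)/def2-SVP, and the result estimates its reaction energy at B3LYP-D3(BJ)/def2-TZVP, usually to within 1.7 kcal/mol (how far the span above reaches from its median); that margin is on the change of level alone. Applied to this step, the rule turns 1.0 kcal/mol into 4.2 kcal/mol (plus 3.2 kcal/mol); the value computed at B3LYP-D3(BJ)/def2-TZVP is 3.7 kcal/mol; 0.5 kcal/mol apart, inside the margin.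

How often such an estimate holds was counted on some computed cases of the class; for further cases it may hold less often.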